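`[CH2:4]=[N+:2]=[N-:5].COC(=O)C[C:7]#[CH:9]>>COC(=O)C[C:7]1=[CH:9][N:5]=[N:2][CH2:4]1`

`COC(=O)[CH:4]=[N+:2]=[N-:5].COC(=O)C[C:7]#[CH:9]>>COC(=O)C[C:7]1=[CH:9][N:5]=[N:2][C@@H:4]1C(=O)OC`

Each of the two reactions drawn here, read from left to right, is a 1,3-dipolar cycloaddition of a diazo compound to an alkyne.

The alkyne is the same in the hydrogen member and the methoxycarbonyl member alike: a terminal triple bond between C7 and C9, with C9 carrying one hydrogen and C7 carrying a methylene that leads to a methyl ester. The diazo unit is the same too, a chain of C4, N2 and N5 with the positive formal charge on N2 and the negative one on N5. In the hydrogen member the diazo compound is diazomethane, where C4 carries two hydrogens. In the methoxycarbonyl member it is methyl diazoacetate, where C4 carries one hydrogen and one methoxycarbonyl group. That group is the one change between the two, and it sits directly on C4, an atom that gains a bond. In both members two bonds form: C4-C7 and N5-C9. No bond breaks as drawn; C4-N2 drops to a single bond, and C7-C9 drops to a double bond. Each product is a five-membered ring running C4, N2, N5, C9, C7, with a double bond between N2 and N5. C4 is the one saturated ring atom: a methylene in the hydrogen member's product, and a carbon bearing hydrogen and the methoxycarbonyl group in the methoxycarbonyl member's product. The ester side chain on C7 comes through untouched.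

One set of geometries, from B3LYP-D3(BJ)/def2-SVP, serves both levels; both members' barriers are counted from the separated molecules; no lower barrier is named where the two lie within 1.0 kcal/mol; all barriers here are electronic energies in the gas phase.

At M06-2X/def2-TZVP the barrier is 17.5 kcal/mol for the hydrogen member and 18.8 kcal/mol for the methoxycarbonyl member: the hydrogen member has the lower barrier, by 1.3 kcal/mol.

At ωB97M-V/def2-TZVP the calculation gives 16.2 kcal/mol for the hydrogen member and 16.8 kcal/mol for the methoxycarbonyl member; at 0.6 kcal/mol apart the two are too close to call.

Going from M06-2X/def2-TZVP to ωB97M-V/def2-TZVP, the barrier of the hydrogen member moves by -1.3 kcal/mol, that of the methoxycarbonyl member by -2.0 kcal/mol; with its sign, as the methoxycarbonyl member's barrier less the hydrogen member's, the gap reads +1.3 kcal/mol and then +0.6 kcal/mol: a move of 0.7 kcal/mol.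

Over 412 counted pairs, made of 386 reactions of this class, a barrier's move has a median size of 1.7 kcal/mol, a gap's move one of 0.2 kcal/mol, and eight of ten gaps move by no more than 0.5 kcal/mol; 314 of the pairs have a gap that is called at M06-2X/def2-TZVP: at ωB97M-V/def2-TZVP the order is kept in 297 of these, turned round in none and too close to call in 17; this pair is one of those counted.

As for a further pair of this class, the gap at M06-2X/def2-TZVP stands for the gap at ωB97M-V/def2-TZVP, give or take 0.5 kcal/mol in eight cases of ten; a single barrier is another matter: its median move, 1.7 kcal/mol, is at least twice the gap's, 0.2 kcal/mol; none of these numbers says how accurate either level is.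

This pair's gap moves by 0.7 kcal/mol, beyond the allowance of 0.5 kcal/mol; and the order that is called at M06-2X/def2-TZVP cannot be called at ωB97M-V/def2-TZVP.

How often such an estimate holds was counted on some computed cases of the class; for further cases it may hold less often.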